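The forecaster could see only the drawn structures and the bonds that change, and it could see no number of the calculation. Those structures are `C[N-:9][N+:6]#[C:3]C(F)(F)F.COB(OC)/[CH:8]=[CH:2]/C>>COB(OC)[C@@H:8]1[C:3](C(F)(F)F)=[N:6][N:9](C)[C@H:2]1C`. The step drawn here, read from left to right, is a 1,3-dipolar cycloaddition of a nitrile imine to an alkene. Partner A is `C[N-:9][N+:6]#[C:3]C(F)(F)F`, which bears C3, N6 and N9, and partner B is `C/[CH:2]=[CH:8]/B(OC)OC`, which bears C2 and C8.

The drawing can be read atom by atom. In partner A, C3 bears the trifluoromethyl group and is tied to N6, and N6 is tied to N9, which bears a methyl group. N9 carries the formal negative charge and N6 the formal positive charge. In partner B, C8 bears the boron atom with its two methoxy groups, and C2 bears a methyl group. C8 and C2 share the double bond. C3-C8 and N9-C2 form in this step, so a five-membered ring closes through C3, N6, N9, C2 and C8. C8-C2 drops to a single bond. C3-N6 is drawn triple on the left and double on the right.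

The forecaster reasoned that C3 would be the more heavily weighted end of the dipole and that its trifluoromethyl group would make the dipole a better electron acceptor. It reasoned that negative charge developing on C8 would be stabilised by the empty orbital on boron, and mistakenly took this to mean that C3-C8 should be the more advanced of the forming bonds, though such charge develops when the bond to C2 leads. The forecaster judged the methyl group on C2 a weak donor that would hinder the approach of N9, so N9-C2 should stay long. The forecaster argued that new sigma bonds replacing pi bonds would make the closure strongly exothermic. It concluded that a reactive, high-energy dipole should reach a transition state resembling the separated partners more than the ring. It guessed a value for the barrier and a value for each forming distance, and it guessed an early transition state.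

The first question is the height of the climb. Unless something else is named, an energy here is an electronic energy with zero-point energy at ωB97M-V/def2-TZVP on geometries from B3LYP-D3(BJ)/def2-SVP in the gas phase and a barrier is counted from the complex of the two partners. The calculation gives a barrier of 9.4 kcal/mol in electronic energy with zero-point energy above the complex of the two partners at ωB97M-V/def2-TZVP//B3LYP-D3(BJ)/def2-SVP in the gas phase. The blind forecast of 12.0 kcal/mol for the barrier in electronic energy with zero-point energy above the complex of the two partners at ωB97M-V/def2-TZVP//B3LYP-D3(BJ)/def2-SVP in the gas phase lies 2.6 kcal/mol over the calculated value.

Reaching the saddle point means bending both partners. The electronic distortion energy of partner A at B3LYP-D3(BJ)/def2-SVP in the gas phase, 11.6 kcal/mol, is larger than that of partner B, 2.7 kcal/mol. Against this stands an electronic interaction energy of -17.8 kcal/mol between the two distorted partners at the transition state at B3LYP-D3(BJ)/def2-SVP in the gas phase. In the frontier orbitals, the gap from the HOMO of partner A to the LUMO of partner B at B3LYP-D3(BJ)/def2-SVP, 6.5 eV, is larger than the gap from the HOMO of partner B to the LUMO of partner A at B3LYP-D3(BJ)/def2-SVP, 5.4 eV. Over the whole path the calculation finds a -63.8 kcal/mol reaction energy in electronic energy with zero-point energy between the minima at the two ends of the path at ωB97M-V/def2-TZVP//B3LYP-D3(BJ)/def2-SVP in the gas phase.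

Now the geometry of the two new bonds. The path ends with a C3-C8 distance of 1.52 Å at the product end of the path, and the optimised saddle point has a C3-C8 distance of 2.42 Å at the transition state. The forecast of 2.20 Å for C3-C8 is 0.22 Å shorter than the calculated value. On the nitrogen side the path ends with an N9-C2 distance of 1.48 Å at the product end of the path, and the saddle point has an N9-C2 distance of 2.34 Å at the transition state. The forecast of 2.45 Å for N9-C2 is 0.11 Å longer than the calculated value and counts as a hit.

How far have the bonds come at that point? The charges are IAO charges and the bond orders are of Wiberg's kind, in the IAO basis, at B3LYP-D3(BJ)/def2-SVP. In the forming pair, the bond order of C3-C8 at the transition state, 0.20, and that of N9-C2, 0.23, are about the same. Among the bonds already present, the saddle point has C3-N6 with a bond order of 2.01 at the transition state, C8-C2 with a bond order of 1.62 and N9-N6 with a bond order of 1.51. C3-C8 has covered 20% of the way to its product bond order, and N9-C2 has covered 24% of the way to its product bond order. N9-C2 and C3-C8 are about equally far along at the transition state, with a synchronicity of 0.91 at the transition state. The guess that C3-C8 would be the more advanced is not borne out. The path runs in one stage. On average the two forming bonds stand at 22% of their change in bond order at the transition state. The blind forecast that the transition state would be early holds: the saddle point is early.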